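`N/[N:9]=[CH:1]/[C:2](N)=[C:7]=O`

The bonds to make and rework here are N9-C7, C2-C7, C2-C1 and C1-N9, in the reaction `N/[N:9]=[CH:1]/[C:2](N)=[C:7]=O>>N[N:9]1[C:7](=O)[C:2](N)=[CH:1]1`. A class means here the same pattern of bonds that form, break or change their order, between the same elements; its members are steps of two public data sets, computed anew.

The starting material `N/[N:9]=[CH:1]/[C:2](N)=[C:7]=O` is one open chain, a ketene and a hydrazone in the same molecule. The ketene part is C2 double-bonded to C7, with C7 double-bonded in turn to an oxygen. C2 also carries an amino group and is joined by a single bond to C1. C1 is the hydrazone carbon: it has one hydrogen and a double bond to N9. N9 carries an amino group of its own and is bonded to two atoms, C1 and the nitrogen of that group.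

The job is to tie the two ends of this chain to each other, N9 at one end and C7 at the other. Nothing comes in from outside and nothing leaves, and every atom of the chain stays in the molecule. N9-C7 is the one new bond, and it is the only bond that forms. No bond breaks outright. The other three bonds stay in place and change their order: C2-C7 drops to a single bond, C2-C1 rises to a double bond, and C1-N9 drops to a single bond. At the saddle point the reacting atoms form a ring of four atoms, C1, C2, C7 and N9.

The product `N[C:2]1=[CH:1][N:9](N)[C:7]1=O` is a lactam, and what is new in it is its four-membered ring: N9 now carries its amino group and two ring bonds, C7 is an amide carbonyl carbon, and C2 keeps its amino group on the ring double bond.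

The geometries come from B3LYP-D3(BJ)/def2-SVP; the barriers, electronic energies in the gas phase, count from the minimum at the reactant end of the path. -0.2 kcal/mol: by so much this step's barrier moves from B3LYP/def2-SVP, 15.5 kcal/mol, to B3LYP-D3(BJ)/def2-SVP, 15.3 kcal/mol. Its class, 261 steps computed alike, has a median of -0.1 kcal/mol for that change, with eight of ten from -0.7 kcal/mol to +0.4 kcal/mol: this step lies inside that span. Between B3LYP/def2-SVP and B3LYP-D3(BJ)/def2-SVP the class's median move is small, -0.1 kcal/mol: on a next step of this class computed alike it is the allowance that counts: 0.6 kcal/mol around the barrier at B3LYP/def2-SVP with the median added, as in eight of ten or more of these steps. For this step the sum is 15.4 kcal/mol and the barrier at B3LYP-D3(BJ)/def2-SVP 15.3 kcal/mol: 0.1 kcal/mol apart, within the allowance; with nothing added the two barriers lie 0.2 kcal/mol apart; this step is itself among the 261 steps counted.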